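In `[CH2:4]=[S+:5][O-:9].CCC(=O)/[CH:6]=[CH:1]\C>>CCC(=O)[C@@H:6]1[CH2:4][S:5][O:9][C@@H:1]1C`, two bonds have to be made: C4-C6 and O9-C1. C4-S5 drops to a single bond, and C6-C1 drops to a single bond. The step drawn here, read from left to right, is a 1,3-dipolar cycloaddition of a sulfine (a thiocarbonyl oxide) to an alkene.

What does the sulfine bring to these bonds? In `[CH2:4]=[S+:5][O-:9]`, the methylene carbon C4 carries two hydrogens and is doubly bonded to S5. S5 has a formal positive charge, and O9, bonded to S5, has a formal negative charge.

What does the alkene bring? In `CCC(=O)/[CH:6]=[CH:1]\C`, C6 carries one hydrogen and a propanoyl group, while C1 carries one hydrogen and a methyl group. The propanoyl and methyl groups are drawn cis across C6-C1.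

What shape do the reacting atoms take at the saddle point? They form a ring of five atoms. The shape is endo, with propanoyl as the reference group, and s-cis at the carbonyl group on C6.

What is new in the product? `CCC(=O)[C@@H:6]1[CH2:4][S:5][O:9][C@@H:1]1C` holds a five-membered ring of three carbons, one sulfur and one oxygen. S5 and O9 carry no formal charge there. C6 bears the propanoyl group, C1 bears the methyl group, and both are drawn as stereocentres.

The two barriers told here count from the separated molecules; in this class two molecules meet at the saddle point; all at B3LYP-D3(BJ)/def2-SVP, geometries and harmonic frequencies too, as ideal gases at 298.15 K and 1 atm each. Zero-point energy, thermal enthalpy and entropy all change on the way up; the first two changes, and minus the temperature times the third, make the electronic barrier a free energy of activation. In electronic energy the barrier is 6.1 kcal/mol, in free energy 20.6 kcal/mol: this step's correction comes to +14.5 kcal/mol. By itself the entropy term is +13.7 kcal/mol: two molecules that moved freely are one unit at the saddle point, and that motion is now vibration. +14.9 kcal/mol is the median correction over 491 of the class's steps, and +14.0 kcal/mol to +15.8 kcal/mol holds four in five of them; the step told here lies inside that range. The rule to carry over: electronic barrier plus 14.9 kcal/mol gives the barrier in free energy, within 0.9 kcal/mol for at least four in five counted steps. Here: 21.0 kcal/mol by the sum, 20.6 kcal/mol by the calculation: 0.4 kcal/mol apart, inside the margin. Oxidised sulfur needs a larger basis than def2-SVP. On the same geometries the more reliable ωB97M-V/def2-TZVP gives this step an electronic barrier of 16.3 kcal/mol.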